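`C[C@@:2]1(CC#N)[CH:6]=[CH:5][C:9]1=O`

One bond has to break, C9-C2, in the reaction `C[C@@:2]1(CC#N)[CH:6]=[CH:5][C:9]1=O>>C/[C:2](CC#N)=[CH:6]/[CH:5]=[C:9]=O`. As drawn, from left to right, this step is an electrocyclic ring opening of a cyclobutenone to a vinylketene. Reactant and product have the same atoms, and no second molecule takes part. In the reactant a four-membered ring carries a ring carbonyl group and one carbon-carbon double bond. Atoms C2, C6, C5 and C9 make up that ring, in this order around it. C2 is the quaternary carbon: it bears a methyl group and a cyanomethyl group and is joined to C6 and to the carbonyl carbon C9. C6 and C5 are the two alkene carbons, each carrying one hydrogen, and C5 is bonded to C9. The product as drawn holds no ring: an open chain runs from C2 through C6 and C5 to C9, and C9 keeps its oxygen. The methyl group and the cyanomethyl group stay on C2, and the cyano group itself takes no part in the drawn change. No bond forms between a new pair of atoms. Read from the two drawings, C6-C2 rises to a double bond. C9-C5 rises to a double bond as well, which leaves C9 with two double bonds, one to C5 and one to oxygen. C5-C6 drops to a single bond.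

What follows is electronic energy at B3LYP-D3(BJ)/def2-SVP in the gas phase, with each barrier counted from the minimum at the reactant end of the path, wherever nothing else is named. By bond order is meant the Wiberg bond order in the IAO basis, by charge the IAO charge. The bond to look at along the path is C9-C2. 5% of the way along the stretch of the path in which the bonds change, the electronic energy at B3LYP-D3(BJ)/def2-SVP in the gas phase lies 8.4 kcal/mol above the minimum at the reactant end of the path; C9-C2 measures 1.69 Å (bond order 0.83). Where along the stretch does C9-C2 reach the midpoint of its change? C9-C2 has made half of its change by 53% of the stretch of the path in which the bonds change. Where does the transition state lie? The transition state is reached at 60% of that stretch. How far has the bond change come at that saddle point? Judged by how far the bond change has come at the transition state, 59% (under 40% early, over 60% late), the transition state is central; the per cent of the stretch says where it lies on the way, which is another measure. How high is the saddle point? The path has a 27.2 kcal/mol barrier at B3LYP-D3(BJ)/def2-SVP in the gas phase, in electronic energy, above the minimum at the reactant end of the path. Beside it stands a 30.8 kcal/mol barrier at ωB97M-V/def2-TZVP//B3LYP-D3(BJ)/def2-SVP in the gas phase, in electronic energy, above the minimum at the reactant end of the path. The path has a single stage. How long is C9-C2 at the last point of the stretch? 99% of the way along the stretch of the path in which the bonds change, the electronic energy at B3LYP-D3(BJ)/def2-SVP in the gas phase lies 15.8 kcal/mol above the minimum at the reactant end of the path; C9-C2 measures 2.48 Å (bond order 0.11). The point at 99% of that stretch is not the path's end: its energy stands 21.3 kcal/mol above the minimum at the product end of the path. The step has a -5.5 kcal/mol reaction energy at B3LYP-D3(BJ)/def2-SVP in the gas phase, in electronic energy, between the minima at the two ends of the path.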